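`CC(C)[N:4]=[N+:6]=[N-:2].FC(F)(F)OC[C:5]#[CH:3]>>CC(C)[n:4]1[n:6][n:2][cH:3][c:5]1COC(F)(F)F`

`CC(C)[N:4]=[N+:6]=[N-:2].FC(F)(F)C[C:5]#[CH:3]>>CC(C)[n:4]1[n:6][n:2][cH:3][c:5]1CC(F)(F)F`

One class holds both reactions shown: taken from left to right as drawn, either one is a 1,3-dipolar cycloaddition of an azide to an alkyne.

The single change between the two structures is the group on the methylene carbon: a trifluoromethoxy group in the trifluoromethoxy member, a trifluoromethyl group in the trifluoromethyl member. On the left-hand side of each reaction stand two molecules: isopropyl azide, with the isopropyl group on N4 of the chain N4, N6, N2, and a terminal alkyne, whose triple bond C5-C3 has hydrogen on C3 and the methylene carbon on C5. The right-hand side holds one molecule, built on a five-membered ring of three nitrogen and two carbon atoms. In both members the right-hand side has two bonds that the left-hand side lacks, N4-C5 and N2-C3, and these close the ring. No bond is gone as drawn: C5-C3 and N6-N2, bonds of the open chains on the left, stand as ring bonds on the right. N4 and C5 are neighbours in the ring, so the isopropyl group and the methylene carbon stand on adjacent ring atoms. On both sides the changed group stands further off from the atoms whose bonds change: the methylene carbon, itself bonded to C5, separates it from C5.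

The reaction energies compared are electronic ones, for the gas phase; a difference of 1.0 kcal/mol or less is too close to call; above that, the lower reaction energy is the more negative or less positive one; reactants and products keep the structures optimised at B3LYP-D3(BJ)/def2-SVP, at whichever level their energy is computed; both reaction energies are defined alike: the difference between the separate, relaxed molecules of the two sides, with the left-hand side subtracted.

Taken at M06-2X/def2-TZVP, the reaction energy is -74.3 kcal/mol in the trifluoromethoxy member's case and -72.2 kcal/mol in the trifluoromethyl member's: a difference of 2.1 kcal/mol, and the trifluoromethoxy member lies lower.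

The reaction energies at ωB97M-V/def2-TZVP are -77.8 kcal/mol (the trifluoromethoxy member) and -75.8 kcal/mol (the trifluoromethyl member), so that the trifluoromethoxy member lies 2.0 kcal/mol lower.

The difference, the trifluoromethyl member's reaction energy less the trifluoromethoxy member's, is itself a reaction energy: that of a formal exchange, the trifluoromethyl member's reaction run forwards and the trifluoromethoxy member's run backwards.

Putting ωB97M-V/def2-TZVP in place of M06-2X/def2-TZVP shifts the trifluoromethoxy member's reaction energy by -3.5 kcal/mol and the trifluoromethyl member's by -3.6 kcal/mol; that takes the difference from +2.1 kcal/mol to +2.0 kcal/mol: a change of 0.1 kcal/mol.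

Within the class (697 counted pairs from 504 reactions), this change of level shifts a reaction energy by 3.5 kcal/mol and the difference within a pair by 0.2 kcal/mol, median sizes; in eight pairs out of ten the difference changes by at most 0.4 kcal/mol; ranking is possible at M06-2X/def2-TZVP for 469 pairs: at ωB97M-V/def2-TZVP the ranking comes out the same in 432, opposite in none, too close to call in 37; this pair is one of the pairs counted for the class.

For one more pair from the class, no correction is applied: the difference at M06-2X/def2-TZVP is taken over at ωB97M-V/def2-TZVP, and eight times out of ten that misses by 0.4 kcal/mol or less; of the 469 ranked pairs the ranking survives in 432; for a single reaction energy the median shift is 3.5 kcal/mol: at least twice a difference's 0.2 kcal/mol; the 0.4 kcal/mol reflects how the differences scatter, not how accurate either level is.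

The rule, applied to this pair, misses by 0.1 kcal/mol, within the 0.4 kcal/mol allowed; at M06-2X/def2-TZVP as at ωB97M-V/def2-TZVP, the lower reaction energy belongs to the trifluoromethoxy member.

How often such an estimate holds was counted on some computed cases of the class; for further cases it may hold less often.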